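`CC1(C=O)CC[C:2](=[O+:3][O-:8])CC1`

C2 is a carbon of a six-membered carbocycle, and its two neighbours in that ring are methylene groups; it carries no hydrogen. O3 is double-bonded to C2 and bears a formal positive charge, and O8 is singly bonded to O3 and bears a formal negative charge. The ring carbon across from C2, three bonds away along either side, bears a methyl group and an aldehyde group. The reaction as drawn is `CC1(C=O)CC[C:2](=[O+:3][O-:8])CC1>>CC1(C=O)CC[C:2]2(CC1)[O:3][O:8]2`. The step drawn here, read from left to right, is a closure of a carbonyl oxide to a dioxirane. O8 is the free end of the chain that starts at C2: the new bond C2-O8 forms, and C2-O3 drops to a single bond. New in the product is a three-membered ring made of C2, O3 and O8, spiro to the carbocycle at C2, with both formal charges gone. C2 now bears two oxygens and two methylene groups. On geometries from B3LYP-D3(BJ)/def2-SVP throughout: electronic energies in the gas phase, with barriers from the reactant at its lowest located minimum. 21.7 kcal/mol at M06-2X/def2-TZVP, 19.1 kcal/mol at ωB97M-V/def2-TZVP: this step's barrier moves by -2.6 kcal/mol between the two. The median move among 32 steps of its class computed alike is -2.5 kcal/mol; between -2.8 kcal/mol and -2.3 kcal/mol fall eight of ten moves: this step lies inside that span. What carries over to a next step computed alike is the barrier at M06-2X/def2-TZVP plus the class's median, with an allowance of 0.3 kcal/mol, as an estimate of the barrier at ωB97M-V/def2-TZVP: eight of ten or more of the counted steps lay inside. Left as they are, this step's two barriers are 2.6 kcal/mol apart; with the median added the sum reads 19.2 kcal/mol and misses by 0.1 kcal/mol: within the allowance. This step does not belong to the 32 steps counted.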